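The question is which bonds change, between which labelled atoms, in the reaction `C[n:2]1[n:8][n:3][c:9](-c2ccccc2-c2ccccc2Cl)[n:5]1>>C[N-:2][N+:5]#[C:9]c1ccccc1-c1ccccc1Cl.[N:8]#[N:3]`, and how high its barrier is.

A methyl group sits on N2 and an aryl group sits on C9. That aryl group is a phenyl ring whose ortho position bears a second phenyl ring, and the second ring carries a chlorine ortho to the bond that joins the two rings. As drawn, from left to right, this step is a loss of dinitrogen from a 2,5-disubstituted tetrazole to a nitrile imine.

The reactant `C[n:2]1[n:8][n:3][c:9](-c2ccccc2-c2ccccc2Cl)[n:5]1` is a tetrazole: a ring of five atoms, four of them nitrogen and one of them carbon. Going round the ring, N2 is bonded to N8, N8 to N3, N3 to C9, C9 to N5, and N5 back to N2. The substituted ring atoms are N2 and C9, and N5 stands between them, bonded to both. N8 and N3 bear no substituent and are neighbours on the opposite side of the ring.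

Two bonds break: C9-N3 and N2-N8. These are the two ring bonds that tie the pair N8 and N3 to the remaining atoms. As drawn, no new connection between atoms appears in this step, and every change of order lies in a bond that already exists in the ring. The two phenyl rings, the chlorine and the methyl group carry no label and stand outside the list of changing bonds.

The ring is gone in the products, and two molecules stand in its place. N8-N3 is drawn as a triple bond in `[N:8]#[N:3]`, where N8 and N3 bear nothing else. In `C[N-:2][N+:5]#[C:9]c1ccccc1-c1ccccc1Cl`, C9-N5 is drawn as a triple bond, N5 bears a positive formal charge, and N2, with its methyl group, bears a negative formal charge.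

In this class one molecule passes through the saddle point; level, geometries and harmonic frequencies: B3LYP-D3(BJ)/def2-SVP; an ideal gas, 298.15 K, 1 atm; barriers count from the reactant at its lowest located minimum.

A Gibbs free energy of activation adds to the electronic barrier the changes in zero-point energy, thermal enthalpy and, times minus the temperature, entropy.

This reaction's barrier: 42.0 kcal/mol in electronic energy, 37.4 kcal/mol in free energy; the correction is -4.6 kcal/mol.

The entropy term alone comes to -1.6 kcal/mol: a single molecule keeps its translation and nearly all its rotation on the way to the saddle point.

Four in five of 197 counted reactions of the class show a correction from -5.0 kcal/mol to -4.1 kcal/mol, median -4.7 kcal/mol; here it lies inside that range.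

Taking 4.7 kcal/mol off the electronic barrier of each of these reactions gave the one in free energy to within 0.6 kcal/mol in at least four cases in five: the margin to keep.

What the median correction gives here, 37.3 kcal/mol, misses the computed 37.4 kcal/mol by 0.1 kcal/mol: inside the margin.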